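On seeing the structures, the forecaster pictured a ring of four reacting atoms in which two hydrogens leave as one molecule. What do the drawings themselves say? The reactant is `N#CC[NH:4][CH:3]=O`. H3 stands on the formyl carbon C3, and H4 stands on the neighbouring nitrogen N4. The products are `[H][H]` and `N#CC[N:4]=[C:3]=O`. Between these pictures C3-H3 breaks, N4-H4 breaks and H3-H4 forms, while C3-N4 rises to a double bond.

How high should the barrier be? The forecaster reasoned that the orbitals of such a four-membered exchange would be poorly aligned, so that the barrier should stand above the cost of the reaction itself. It thought the cyano group could only pull on N4 through the methylene group, and it expected this to trim the barrier without changing its nature.

Where should the saddle point lie? The forecaster assumed that the reaction would cost energy. It reasoned that the bond between the two hydrogens would have to be largely made before the remaining skeleton could adjust, so it expected a late transition state. The forecaster pictured H3-H4 only slightly stretched beyond its final length, and it expected N4-H4 to be drawn out well beyond a normal bond of its kind.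

What must be known before any number is trusted? Whose numbers they are, and of what kind.

The data set of Grambow, Pattanaik and Green reports no path followed down from this saddle point; it checked that the motion of the imaginary mode fits the bonds that change. The saddle point and the energies at B97-D3/def2-mSVP are the set's: electronic energies in the gas phase, each side as the set optimised it, the molecules of a side together as one complex. Ours, at B3LYP-D3(BJ)/def2-SVP on the set's geometries, are the bond orders (Wiberg, IAO basis), the IAO charges and any energy named at that level.

The geometry is the next thing to ask about. The saddle point shows lengths of 0.99 Å for H3-H4 and 1.48 Å for C3-H3 and 1.40 Å for N4-H4 at the transition state. For scale, the calculation gives an N4-H4 distance of 1.02 Å in the reactant and a C3-H3 distance of 1.11 Å. On the other side stands an H3-H4 distance of 0.75 Å in the products' complex.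

Lengths alone say little about bonding, and the bond orders are the next question. On how much of each change is made: H3-H4 has made 36% of its change in bond order at the transition state, and N4-H4 has made 63% of its change in bond order. For the third bond, C3-H3 has made 57% of its change in bond order. Averaged, the three forming and breaking bonds have made 52% of their change in bond order on average. The calculation also gives a C3-N4 bond order of 1.51, and the motion at the saddle point has a single imaginary frequency of 1829i cm-1.

Does H3 take on charge as the ring is set up? The calculation gives a charge of 0.10 e on H3 in the reactant. At the saddle point it gives a charge of -0.07 e on H3 at the transition state and a charge of 0.25 e on H4.

Now the energies. The calculation gives a barrier of 78.8 kcal/mol above the reactant. Between the two sides it gives a 20.6 kcal/mol reaction energy. For the way back there is a reverse barrier above the products' complex that comes to 58.2 kcal/mol.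

What became of each item? On the barrier: the blind forecast of 78.0 kcal/mol for the barrier lies 0.8 kcal/mol under the calculated value and counts as a hit. On the new bond between the hydrogens: the blind forecast of 1.05 Å for H3-H4 at the transition state is 0.06 Å longer than the calculated value and counts as a hit. On the bond from nitrogen to hydrogen: the forecast of 1.35 Å for N4-H4 is 0.05 Å shorter than the calculated value and counts as a hit. On the position of the saddle point: the blind forecast that the transition state would be late does not hold: the saddle point is central.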